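`O[C@H](Cc1ccccc1)C[C:5](c1ccccc1)=[O:1].[RuH:3]<-1<-2<-3<-4<-56(<-[NH:4](C)CC[O]6)<-[cH]6[cH]5[cH]1[cH]4[cH]3[cH]62`

Look first at the organic partner, a ketone whose carbonyl carbon C5 bears a phenyl ring and, on its other side, a chain ending in a secondary alcohol with a benzyl group. This ketone carries no bond to the metal; it lies beside the ruthenium complex, which holds the hydride H3 on Ru3 and the amine N4 with its H4. Here is the step: `O[C@H](Cc1ccccc1)C[C:5](c1ccccc1)=[O:1].[RuH:3]<-1<-2<-3<-4<-56(<-[NH:4](C)CC[O]6)<-[cH]6[cH]5[cH]1[cH]4[cH]3[cH]62>>O[C@H](Cc1ccccc1)C[C@H:5](c1ccccc1)[OH:1].[Ru:3]1<-2<-3<-4<-5<-6([O]CC[N:4]1C)<-[cH]1[cH]2[cH]3[cH]4[cH]6[cH]15`. The step is the reduction of a carbonyl group by a ruthenium hydride and the amine bound beside it. The two molecules form one complex at the start and at the end. What sits on the metal? The ligands of Ru3 at the start include benzene and an amino alkoxide. Energies and structures stem from a neural network potential, OrbMol v2. Which atoms change partners? In the drawing C5-H3 and O1-H4 form while Ru3-H3 and N4-H4 break. And where does the phenyl ring of the ketone sit? The aromatic ring on C5 faces the ring ligand of Ru3, and the opposite arrangement was not computed.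

The forecaster was given the structures, the type of step, the method and a remark on the start, and no number. The forecaster judged the amine N4, with its acidic H4, and the hydride H3 a cooperating pair that served the ketone with no bond from the ketone to the metal. It expected a pre-organised complex before the step, with O1 hydrogen-bonded to H4 and the aromatic ring on C5 stacked edge-on against benzene, an attraction it expected to last to the saddle point and to ease the barrier. It reasoned that the electron-rich alkoxide pushed density onto the metal and made H3 more hydridic, that the aryl ketone gave up some resonance, and that C5 was a moderately good hydride acceptor, and it settled on a low barrier. The forecaster pictured a concerted but asynchronous step, with the hydride leading and the proton following, the new carbon-hydrogen contact still long at the transition state and the metal-hydride bond stretched only modestly. For the energy change it reasoned that the new carbon-hydrogen and oxygen-hydrogen bonds were offset by lost conjugation and by the metal amide left with an open site, which won some ground back through nitrogen donation into the metal and a hydrogen bond to the new alcohol. The forecaster expected a step about thermoneutral, slightly uphill.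

What did the calculation find at the heart of the step? At the saddle point the hydride lies nearer to carbon than to the metal but still bridges both, and the proton is on the move. C5-H3 reads 1.21 Å at the transition state, and at the transition state Ru3-H3 measures 1.98 Å. On C5-H3 in the transition structure the forecaster named 1.55 Å, which is 0.34 Å too long, and the forecast of 1.72 Å for Ru3-H3 in the transition structure came out 0.26 Å too short. How far has the proton gone? At the transition state O1-H4 stands at 1.41 Å, and N4-H4 is 1.13 Å in the transition structure. O1-C5 measures 1.33 Å in the transition structure, and Ru3-N4 is 2.11 Å at the saddle. The angle Ru3-H3-C5 is 148° at the saddle point, and at the transition state the angle N4-H4-O1 comes to 171°. No bond lengths are given for the start and the end, as too few were checked. OrbMol v2 aims to copy ωB97M-V/def2-TZVPD, and a small network taught at this level on similar steps corrected its electronic energies. What does the step cost? The measure is gas-phase electronic energy, from the first minimum. The computation finds a 14.7 kcal/mol barrier. The barrier counts from one arrangement and conformer of the partners, and a lower one may exist. The guess for the barrier, 8.0 kcal/mol, proved 6.7 kcal/mol too low. Counted from the start, the final form is 3.1 kcal/mol higher, which leaves 11.6 kcal/mol for the reverse step. The guess of 2.0 kcal/mol for the end minus the start turned out 1.1 kcal/mol too low. Electronic energies include no zero-point energy, while a hydrogen moves in this step. The path runs through to the alcohol, and it is less sure that no ion pair, with the hydride alone moved, lies on the way behind a saddle point of its own. The remaining steps of the cycle were not calculated.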